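Look with me at the reacting atoms of `COCC(=O)[N:6]=[S@@:7](c1ccccc1)[CH2:1][CH3:9]`, and ask what you find on them. S7 carries three partners as drawn: a phenyl ring, N6, and C1 of an ethyl group. N6 bears a methoxyacetyl group through its carbonyl carbon. C1 is the methylene carbon of the ethyl group, C9 is its methyl carbon, and H9 is one of the three hydrogens on C9. Written out, the whole step is `COCC(=O)[N:6]=[S@@:7](c1ccccc1)[CH2:1][CH3:9]>>[CH2:9]=[CH2:1].COCC(=O)[NH:6][S:7]c1ccccc1`. As drawn, from left to right, this step is a syn elimination of a sulfilimine over five centres, the nitrogen taking the beta hydrogen, giving an alkene and a sulfenamide.

What do you have on the right-hand side? Two separate molecules. One is `[CH2:9]=[CH2:1]`, ethene, with C9 and C1 as its two methylene ends. The other is `COCC(=O)[NH:6][S:7]c1ccccc1`, in which N6 bears the former H9 and the methoxyacetyl group and is joined to S7, and S7 has two partners, N6 and the phenyl ring.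

Which bonds are gone? H9-C9 breaks, and C1-S7 breaks. Which bond is new? H9-N6 forms, as H9 passes from C9 to N6. C9-C1, drawn single on the left, rises to a double bond on the right. The link between sulfur and nitrogen is drawn double in the reactant and single in the product. And what about the stereo mark? You see one on S7 on the left and none on the right.

The energies are electronic, in the gas phase; only the level of the energy changes: the geometries are those of B3LYP-D3(BJ)/def2-SVP; by reaction energy is meant the difference between the separate, relaxed molecules of the two sides. From M06-2X/def2-TZVP to ωB97M-V/def2-TZVP this step's reaction energy goes from -0.3 kcal/mol to 0.8 kcal/mol, a shift of +1.1 kcal/mol; the two levels give the reaction energy opposite signs. Within the class, over 39 counted steps, the same change of level shifts the reaction energy by +1.1 kcal/mol in the median, by +0.5 kcal/mol to +1.5 kcal/mol in eight of ten; this step is among those counted and lies inside that span. With a further step of this class in hand, add 1.1 kcal/mol to its reaction energy at M06-2X/def2-TZVP to estimate the one at ωB97M-V/def2-TZVP, allowing 0.6 kcal/mol, as far as that span reaches from the median; the margin is on the shift between the two levels alone, not on how accurate either level is. Worked on this step, -0.3 kcal/mol plus 1.1 kcal/mol makes 0.8 kcal/mol: the value at ωB97M-V/def2-TZVP, to the tenth.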